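`COC(=O)[C:7]1=[C:3](C(OC)OC)[CH2:8][S:5](=O)(=O)[CH2:4]1`

Take the bonds C8-S5, C4-S5, C8-C3, C7-C4 and C3-C7, and find each of them in this reaction: `COC(=O)[C:7]1=[C:3](C(OC)OC)[CH2:8][S:5](=O)(=O)[CH2:4]1>>COC(=O)[C:7]([C:3](C(OC)OC)=[CH2:8])=[CH2:4].O=[S:5]=O`. As drawn, from left to right, this step is a cheletropic loss of sulfur dioxide from a 3-sulfolene to a diene. What do you have on the left? One molecule, `COC(=O)[C:7]1=[C:3](C(OC)OC)[CH2:8][S:5](=O)(=O)[CH2:4]1`, with a five-membered ring of S5, C4, C7, C3 and C8. S5 is the one ring atom that is not carbon, and it carries two oxygen atoms, each by a double bond. S5 is also bonded to two methylene groups, C4 and C8. The remaining two ring atoms, C7 and C3, are joined by the ring's carbon-carbon double bond. What sits on them? C7 bears a methyl ester group, and C3 bears a dimethoxymethyl group, which is a carbon with one hydrogen and two methoxy groups. Neither substituent has a bond on the list of changes. Which bonds are lost? C8-S5 breaks and C4-S5 breaks. S5 leaves the ring with its two oxygen atoms, as `O=S=O`. Does a bond appear between two atoms that were apart on the left? None does: each carbon-carbon connection on the right is already there in the ring. What changes among the carbons is the bond order. C8-C3 rises to a double bond, C7-C4 rises to a double bond, and C3-C7 drops to a single bond. The ring is gone: `[CH2:4]=[C:7]([C:3](=[CH2:8])C(OC)OC)C(=O)OC` is an open-chain diene with methylene ends at C4 and C8. Barriers from the reactant at its lowest located minimum, in electronic energy, in the gas phase, on geometries optimised at B3LYP-D3(BJ)/def2-SVP. The barrier of this step: 23.6 kcal/mol at B3LYP-D3(BJ)/def2-SVP; 36.8 kcal/mol at ωB97M-V/def2-TZVP; the move, +13.2 kcal/mol. Its class, 477 steps computed alike, has a median of +14.2 kcal/mol for that change, with eight of ten from +13.2 kcal/mol to +15.4 kcal/mol: this step lies at the lower edge of that span. A next step of this class computed alike: its barrier at B3LYP-D3(BJ)/def2-SVP plus the class's median, give or take 1.2 kcal/mol, is what to expect at ωB97M-V/def2-TZVP: it held in eight of ten or more of these steps. This step's own sum, 37.8 kcal/mol, misses its barrier at ωB97M-V/def2-TZVP by 1.0 kcal/mol: within the allowance.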